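`CC[N+:3](=[CH2:6])[O-:4].O=C(C(F)(F)F)[CH:5]=[CH2:9]>>CC[N:3]1[CH2:6][C@@H:5](C(=O)C(F)(F)F)[CH2:9][O:4]1`

`COC(=O)C[N+:3](=[CH2:6])[O-:4].O=C(C(F)(F)F)[CH:5]=[CH2:9]>>COC(=O)C[N:3]1[CH2:6][C@H:5](C(=O)C(F)(F)F)[CH2:9][O:4]1`

The two reactions shown share their class: either one, taken from left to right as drawn, is a 1,3-dipolar cycloaddition of a nitrone to an alkene.

The alkene `O=C(C(F)(F)F)[CH:5]=[CH2:9]` stands on the left-hand side of both the ethyl member and the (methoxycarbonyl)methyl member, with its trifluoroacetyl group on C5 and a methylene end at C9. The second molecule on that side is a nitrone: `CC[N+:3](=[CH2:6])[O-:4]` in the ethyl member and `COC(=O)C[N+:3](=[CH2:6])[O-:4]` in the (methoxycarbonyl)methyl member. Each nitrone has a double bond between C6 and N3, a formal positive charge on N3 and a formal negative charge on O4. The right-hand side of each reaction is a single molecule: `CC[N:3]1[CH2:6][C@@H:5](C(=O)C(F)(F)F)[CH2:9][O:4]1` in the ethyl member and `COC(=O)C[N:3]1[CH2:6][C@H:5](C(=O)C(F)(F)F)[CH2:9][O:4]1` in the (methoxycarbonyl)methyl member. Its five-membered ring runs from N3 through C6, C5, C9 and O4 and back to N3, and it carries no formal charges. Two bonds are new on the right-hand side: C6-C5 and O4-C9. C6-N3 and C5-C9, both double on the left-hand side, each drop to a single bond. The one group that is changed is the substituent on N3: ethyl in the ethyl member, (methoxycarbonyl)methyl in the (methoxycarbonyl)methyl member. On both sides of each reaction, this group is attached directly to N3, an atom whose bonds change. In the (methoxycarbonyl)methyl member, a methylene carbon links N3 to the ester group, which lies further off from the changing bonds.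

Reactants and products keep the structures optimised at B3LYP-D3(BJ)/def2-SVP, at whichever level their energy is computed; reaction energies are ranked with their signs, the more negative being the lower, and not ranked at 1.0 kcal/mol or less apart; neither the kind of energy nor the medium changes: each number is an electronic reaction energy in the gas phase; both reaction energies are defined alike: the difference between the separate, relaxed molecules of the two sides, with the left-hand side subtracted.

The ethyl member has a reaction energy of -31.7 kcal/mol at M06-2X/def2-TZVP, the (methoxycarbonyl)methyl member one of -34.2 kcal/mol; the (methoxycarbonyl)methyl member's reaction energy is the lower of the two, by 2.5 kcal/mol.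

At ωB97M-V/def2-TZVP the reaction energy of the ethyl member is -32.4 kcal/mol and that of the (methoxycarbonyl)methyl member -34.7 kcal/mol; the (methoxycarbonyl)methyl member's reaction energy is the lower of the two, by 2.3 kcal/mol.

The difference, the (methoxycarbonyl)methyl member's reaction energy less the ethyl member's, is itself a reaction energy: that of a formal exchange, the (methoxycarbonyl)methyl member's reaction run forwards and the ethyl member's run backwards.

The ethyl member's reaction energy shifts by -0.7 kcal/mol between M06-2X/def2-TZVP and ωB97M-V/def2-TZVP; the (methoxycarbonyl)methyl member's shifts by -0.5 kcal/mol; the difference reads -2.5 kcal/mol at M06-2X/def2-TZVP and -2.3 kcal/mol at ωB97M-V/def2-TZVP and so changes by 0.2 kcal/mol.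

Within the class (278 counted pairs from 342 reactions), by size, reaction energies shift by 1.5 kcal/mol in the median and differences change by 0.4 kcal/mol; eight in ten differences change by no more than 0.6 kcal/mol; ranking is possible at M06-2X/def2-TZVP for 182 pairs: at ωB97M-V/def2-TZVP the ranking comes out the same in 168, opposite in none, too close to call in 14; this pair is part of that count.

In the case of one more pair from this class, take the difference at ωB97M-V/def2-TZVP to be its value at M06-2X/def2-TZVP: within 0.6 kcal/mol of that value eight times out of ten; the lower member stays the lower in 168 of 182 pairs that can be ranked; one reaction energy alone shifts by 1.5 kcal/mol in the median, at least double the 0.4 kcal/mol of a difference; agreement between the two settings is counted; the accuracy of either level is a separate matter.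

This pair's own difference changes by 0.2 kcal/mol between the two settings, within the rule's 0.6 kcal/mol; the (methoxycarbonyl)methyl member stays the lower member, at M06-2X/def2-TZVP and at ωB97M-V/def2-TZVP.

How often such an estimate holds was counted on some computed cases of the class; for further cases it may hold less often.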